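Let me look at the drawing first: `O=C1CC[N+:1](=[CH2:4])[N-:8]1.C1CC1[CH:9]=[CH2:5]>>O=C1CC[N:1]2[CH2:4][C@H:9](C3CC3)[CH2:5][N:8]12`. N1 carries the positive charge and a double bond to the methylene carbon C4. N8 carries the negative charge and sits right next to the ring carbonyl. The two nitrogens are bonded to each other inside a five-membered ring, and two methylene groups link the carbonyl carbon to N1. On the other molecule, C9 bears the cyclopropyl group and C5 is a plain methylene end.

Now I commit to the bonds. C4-C9 forms and N8-C5 forms. C4-N1 drops to a single bond, and so does C9-C5. C9 becomes a stereocentre. The product joins two five-membered rings along the nitrogen-nitrogen bond.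

The step drawn here, read from left to right, is a 1,3-dipolar cycloaddition of an azomethine imine to an alkene.

Before any number, what would one expect from these structures? The forecaster reasoned that the ring carbonyl would stabilise the dipole and raise the barrier. It reasoned that the unactivated alkene would leave the frontier orbital gap wide. The forecaster reasoned that two pi bonds would be traded for two sigma bonds. It expected the step to run downhill, tempered only by the loss of the dipole's delocalization.

I need a convention before I quote any energy: unless something else is named, barriers are counted from the separated molecules and given in electronic energy, in the gas phase, at ωB97M-V/def2-TZVP//B3LYP-D3(BJ)/def2-SVP. I start with the climb to the endo transition state, with cyclopropyl as its reference group. The calculation gives a barrier of 12.2 kcal/mol above the separated molecules, in electronic energy at ωB97M-V/def2-TZVP//B3LYP-D3(BJ)/def2-SVP in the gas phase. The blind forecast of 19.0 kcal/mol for the barrier in electronic energy above the separated molecules at ωB97M-V/def2-TZVP//B3LYP-D3(BJ)/def2-SVP in the gas phase proved 6.8 kcal/mol too high.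

Now I hold the geometries still and change the level. The barrier in electronic energy above the separated molecules in the gas phase, always with the saddle point and the minima on both sides as optimised at B3LYP-D3(BJ)/def2-SVP, comes to 7.7 kcal/mol at B3LYP-D3(BJ)/def2-SVP, 16.1 kcal/mol at B3LYP/6-31G(d), 7.2 kcal/mol at B3LYP-D3(BJ)/6-31G(d), 11.1 kcal/mol at ωB97X-D/6-311+G(d,p) and 12.2 kcal/mol at ωB97M-V/def2-TZVP.

I go through the shifts one at a time. With B3LYP-D3(BJ)/def2-SVP as the reference, B3LYP/6-31G(d)//B3LYP-D3(BJ)/def2-SVP gives a barrier, counted from the separated molecules, that is 8.4 kcal/mol higher, in electronic energy in the gas phase. Next, with B3LYP-D3(BJ)/def2-SVP as the reference, B3LYP-D3(BJ)/6-31G(d)//B3LYP-D3(BJ)/def2-SVP moves the barrier, counted from the separated molecules, by no more than 0.5 kcal/mol, in electronic energy in the gas phase: the two values count as about the same. Then, with B3LYP-D3(BJ)/def2-SVP as the reference, ωB97X-D/6-311+G(d,p)//B3LYP-D3(BJ)/def2-SVP gives a barrier, counted from the separated molecules, that is 3.4 kcal/mol higher, in electronic energy in the gas phase.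

That settles the climb for me. Now I turn to where the step leads. The path has a reaction energy that comes to -37.4 kcal/mol between the minima at the two ends of the path, in electronic energy at ωB97M-V/def2-TZVP//B3LYP-D3(BJ)/def2-SVP in the gas phase. Its ends also carry a reaction energy that comes to -33.9 kcal/mol between the minima at the two ends of the path, in electronic energy at B3LYP-D3(BJ)/def2-SVP in the gas phase. The step has a reaction energy that comes to -44.5 kcal/mol between the separate, relaxed molecules of the two sides, in electronic energy at ωB97M-V/def2-TZVP//B3LYP-D3(BJ)/def2-SVP in the gas phase. The blind forecast of -36.0 kcal/mol for the reaction energy in electronic energy between the separate, relaxed molecules of the two sides at ωB97M-V/def2-TZVP//B3LYP-D3(BJ)/def2-SVP in the gas phase proved 8.5 kcal/mol too high.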